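For the step `Fc1cc(F)c[c:5]([N+:8]#[C-:7])c1>>Fc1cc(F)c[c:5]([C:7]#[N:8])c1`, what sits at the reacting atoms, which bonds change between which labelled atoms, and how high is the barrier? On C5, a ring carbon, sits the isocyano group, joined through N8, with C7 at its outer end; the ring carbons on either side of C5 each bear a hydrogen atom. As drawn, from left to right, this step is a rearrangement of an isocyanide to a nitrile.

The reactant `[C-:7]#[N+:8][c:5]1cc(F)cc(F)c1` is built on a benzene ring of six carbon atoms. The two fluorine atoms stand on the ring carbons meta to C5, and the ring carbon para to C5 bears a hydrogen atom. As drawn, N8 is bonded to C5 and to C7, and a triple bond joins N8 and C7. N8 carries a formal positive charge and C7 a formal negative charge, and the molecule as a whole is neutral. C7 has N8 as its one bonded neighbour.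

Both structures hold the same set of atoms: seven carbon, three hydrogen, two fluorine and one nitrogen. Two bonds change, both at C5: C5-N8 breaks and C5-C7 forms. The triple bond between C7 and N8 stands on both sides of the arrow, and the ring with its fluorine and hydrogen atoms stands there unchanged as well. In the product `[N:8]#[C:7][c:5]1cc(F)cc(F)c1`, the new bond links C5 to C7, C7 now bears C5 and N8, N8 is the terminal atom of a cyano group, and the formal charges are gone.

Gas phase, electronic energies, barriers from the reactant at its lowest located minimum; the geometries come from B3LYP-D3(BJ)/def2-SVP. This step's barrier reads 42.5 kcal/mol at B3LYP-D3(BJ)/def2-SVP and 39.7 kcal/mol at B3LYP-D3(BJ)/def2-TZVP, a move by -2.8 kcal/mol. The 192 steps of its class computed alike show -2.8 kcal/mol in the median for that change, eight of ten between -3.4 kcal/mol and -2.5 kcal/mol: this step lies inside that span. In eight of ten or more of these steps the class's median, added to the barrier at B3LYP-D3(BJ)/def2-SVP, gave the barrier at B3LYP-D3(BJ)/def2-TZVP to within 0.6 kcal/mol: on a next step of the class computed alike allow for that much. Tried on this step: 39.7 kcal/mol expected, 39.7 kcal/mol found at B3LYP-D3(BJ)/def2-TZVP: off by 0.0 kcal/mol, inside the allowance.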